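On seeing `C1CC1[NH2+:5][BH3-:9].C[C@H](Cl)[CH:6]=[O:2]>>C1CC1[NH:5][BH2:9].C[C@H](Cl)[CH2:6][OH:2]` the forecaster thought of two hydrogens on the move. The step drawn here, read from left to right, is a transfer of two hydrogens from an amine borane to a carbonyl group. Partner A is `[BH3-:9][NH2+:5]C1CC1`, which bears H5, H9, N5 and B9, and partner B is `C[C@H](Cl)[CH:6]=[O:2]`, which bears O2 and C6.

What can be read off the drawing? In partner A, N5 carries H5 and the cyclopropyl ring, and B9 carries H9. N5 bears a formal plus charge and B9 a formal minus charge. In partner B, C6 is double-bonded to O2 and stands next to the carbon that bears the chlorine. The step must form H5-O2 and H9-C6 and must break H5-N5 and B9-H9, and C6-O2 drops to a single bond. What has to be known beyond that? How high is the barrier, how long are the changing bonds at the transition state, and where on the path does that point stand?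

The forecaster reasoned that the chlorine would make C6 more electrophilic. Hydride delivery should then cost less. The forecaster assumed a familiar cost for cyclic transfers from the complex, and it thought the chlorine would push the barrier toward the lower end. The forecaster pictured the hydride moving first and reaching an advanced position on C6. It expected the proton to lag, so H5-N5 should be stretched only slightly beyond its normal length. The forecaster concluded that the transition state would sit midway along the path and would be central.

How many stages does the path have? The path has a single stage, and the transition state has a single imaginary frequency of 537i cm-1. Which frontier orbitals face each other across the narrower gap? Partner A brings the HOMO of partner A at -7.3 eV at B3LYP-D3(BJ)/def2-SVP, and partner B brings the LUMO of partner B at -1.4 eV at B3LYP-D3(BJ)/def2-SVP. The gap from the HOMO of partner B to the LUMO of partner A at B3LYP-D3(BJ)/def2-SVP, 8.1 eV, is larger than the gap from the HOMO of partner A to the LUMO of partner B at B3LYP-D3(BJ)/def2-SVP, 5.9 eV.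

Before any height can be quoted, its terms must be fixed: unless something else is named, barriers are counted from the complex of the two partners and given in free energy (harmonic, 1 M), in the gas phase, at ωB97M-V/def2-TZVP//B3LYP-D3(BJ)/def2-SVP. The overall balance comes next: the step has a reaction energy of -20.8 kcal/mol between the minima at the two ends of the path, in free energy (harmonic, 1 M) at ωB97M-V/def2-TZVP//B3LYP-D3(BJ)/def2-SVP in the gas phase. And the climb itself? The calculation gives a barrier of 10.3 kcal/mol above the complex of the two partners, in free energy (harmonic, 1 M) at ωB97M-V/def2-TZVP//B3LYP-D3(BJ)/def2-SVP in the gas phase. The blind forecast of 22.0 kcal/mol for the barrier in free energy (harmonic, 1 M) above the complex of the two partners at ωB97M-V/def2-TZVP//B3LYP-D3(BJ)/def2-SVP in the gas phase proved 11.7 kcal/mol too high.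

What is spent on reshaping the two partners? The electronic distortion energy of partner B at B3LYP-D3(BJ)/def2-SVP in the gas phase, 13.7 kcal/mol, is smaller than that of partner A, 15.5 kcal/mol. Set against that stands an electronic interaction energy of -34.5 kcal/mol between the two distorted partners at the transition state at B3LYP-D3(BJ)/def2-SVP in the gas phase.

Now the bond that receives H9. The product holds H9-C6 at 1.11 Å at the product end of the path, and the saddle point has H9-C6 at 1.40 Å at the transition state. The forecast of 1.45 Å for H9-C6 proved 0.05 Å too long, which counts as a hit.

And the nitrogen side? The path opens with H5-N5 at 1.03 Å at the reactant end of the path, and the saddle point has H5-N5 at 1.11 Å at the transition state. The forecast of 1.15 Å for H5-N5 proved 0.04 Å too long, which counts as a hit.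

The two remaining bonds of the transfer stand at B9-H9 at 1.36 Å and H5-O2 at 1.45 Å.

Lengths alone leave the progress of each bond open. The bond orders are of Wiberg's kind, in the IAO basis, at B3LYP-D3(BJ)/def2-SVP. In those terms, how far has each bond come? H9-C6 has made 42% of its change in bond order at the transition state, and B9-H9 has made 45% of its change in bond order. H5-O2 has made 24% of its change in bond order, and H5-N5 has made 23% of its change in bond order. On average the four forming and breaking bonds stand at 34% of their change in bond order. The carbonyl bond and the boron-nitrogen bond show C6-O2 with a bond order of 1.40 and B9-N5 with a bond order of 0.88. Which motion carries the imaginary mode? Of the stretching of the four forming and breaking bonds in the imaginary mode, H9-C6 makes up 54%.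

Where on the path, then, does this point stand? The blind forecast that the transition state would be central does not hold: this is an early transition state.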